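Take the amine oxide `CCOC(=O)[C@H:5]([CH:2]=[CH2:1])[N+:7](C)(C)[O-:3]`. The carbon C5 carries a hydrogen and three groups: an ethyl ester, a vinyl group made of C2 and C1, and the nitrogen N7. That nitrogen holds two methyl groups and the oxygen O3, with a formal plus charge on N7 and a formal minus charge on O3. The reacting chain runs O3, N7, C5, C2, C1, and the oxygen with its negative charge stands at one end of it, the bare methylene carbon of the alkene at the other.

The step as drawn is `CCOC(=O)[C@H:5]([CH:2]=[CH2:1])[N+:7](C)(C)[O-:3]>>CCOC(=O)/[CH:5]=[CH:2]\[CH2:1][O:3][N:7](C)C`. The bond C1-O3 forms and C5-N7 breaks. C2-C5 gains double-bond character, and C1-C2 drops to a single bond. In the product, O3 is bonded to both C1 and N7.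

The other path starts from `C=C[C@H](C(=O)OCC)[N+](C)(C)[O-]`, the mirror image of the first, and it makes and breaks the same bonds. The hand drawn is arbitrary: either enantiomer can take either path. The two paths go by the geometry of the new double bond: the Z-alkene path ends at `CCOC(=O)/C=C\CON(C)C`, the E-alkene path at `CCOC(=O)/C=C/CON(C)C`.

The forecaster reasoned that the ester on C5 would point outward from the cyclic transition state on the way to the E-alkene. It reasoned that the same ester would be forced inward toward the methyl groups on N7 on the way to the Z-alkene. The forecaster thought that conjugation of the new double bond with the ester would be open to both paths and would hardly tell them apart. The forecaster expected that the E-alkene path would have the lower barrier. The forecaster judged that the gap would be the kind a group shows between an open place and a tight one in a cyclic transition state.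

Here the level is ωB97M-V/def2-TZVP//B3LYP-D3(BJ)/def2-SVP in the gas phase, energies are told in electronic energy and a barrier is measured from the reactant at its lowest located minimum, save where something else is named. The blind forecast that the E-alkene path would have the lower barrier holds: the barrier in electronic energy above the reactant at its lowest located minimum at ωB97M-V/def2-TZVP//B3LYP-D3(BJ)/def2-SVP in the gas phase on the Z-alkene path, 15.0 kcal/mol, is higher than that on the E-alkene path, 12.1 kcal/mol. On the size of the gap, the blind forecast of 2.5 kcal/mol for the gap by which the E-alkene path would lie below the other, both barriers taken in electronic energy above the reactant at its lowest located minimum at ωB97M-V/def2-TZVP//B3LYP-D3(BJ)/def2-SVP in the gas phase, came out 0.4 kcal/mol too small, which counts as a hit.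

Read side by side, the barrier in electronic energy above the reactant at its lowest located minimum at ωB97M-V/def2-TZVP//B3LYP-D3(BJ)/def2-SVP in the gas phase of the E-alkene path lies 2.9 kcal/mol below that of the Z-alkene path. The E-alkene path is favoured over the Z-alkene path, of the paths computed. At the product end of each path, the reaction energy in electronic energy between the reactant and the product, each at its lowest located minimum at ωB97M-V/def2-TZVP//B3LYP-D3(BJ)/def2-SVP in the gas phase on the Z-alkene path, -15.4 kcal/mol, is higher than that on the E-alkene path, -16.7 kcal/mol.

What do the two transition states look like? Both are s-cis: the carbonyl oxygen of the ester stands on the same side of its bond to C5 as the forming double bond C2-C5. Bond orders are Wiberg bond orders in the IAO basis, at B3LYP-D3(BJ)/def2-SVP. The transition state is early in both paths. The two paths are about the same in the C1-O3 distance, the C5-N7 distance, the mean share of their change in bond order that the two forming and breaking bonds have made and the synchronicity, all at the transition state. Taking the forming and breaking bonds one path at a time, at the Z-alkene transition state, C1-O3 is less advanced than C5-N7, and at the E-alkene transition state, C5-N7 is further along than C1-O3.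

Taken at the level of the geometries themselves, the barrier in electronic energy above the reactant at its lowest located minimum at B3LYP-D3(BJ)/def2-SVP in the gas phase on the E-alkene path, 3.2 kcal/mol, is lower than that on the Z-alkene path, 6.7 kcal/mol.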